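Draw the two starting materials side by side: `CC(C)(C)[C@:3]1(C)[CH:6]=[CH:2][O:7]1` and `C[C@@:3]1(C[Si](C)(C)C)[CH:6]=[CH:2][O:7]1`. Each is a four-membered ring holding one oxygen and a carbon-carbon double bond. O7 is the ring oxygen, C2 and C6 are the double-bonded carbons, and C3 is the saturated ring carbon joined to O7 and C6. C3 carries a methyl group in both members. The one difference is the second group on C3: tert-butyl in one member, (trimethylsilyl)methyl in the other. That group stands directly on a reacting atom, the carbon whose bond to oxygen breaks. In the ring opening O7-C3 breaks, C6-C3 rises to a double bond, C2-C6 drops to a single bond and O7-C2 rises to a double bond.

The forecaster reasoned that electron density would drift onto O7 as that bond stretched and that C3 would become partly positive. It reasoned that a carbon-silicon bond one atom away from C3 would donate strongly into the emptying orbital there. The tert-butyl group would offer only ordinary carbon-carbon and carbon-hydrogen bonds for this, and the forecaster judged that help to be weaker. The forecaster concluded that this electronic effect would outweigh the rest. It expected the (trimethylsilyl)methyl member to have the lower barrier, and it guessed a figure for the gap as well.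

The level is ωB97M-V/def2-TZVP//B3LYP-D3(BJ)/def2-SVP in the gas phase and the energies are given in electronic energy, unless something else is named; a barrier is counted from the reactant at its lowest located minimum. On the order of the two barriers, the blind forecast that the (trimethylsilyl)methyl member would have the lower barrier holds: the barrier in electronic energy above the reactant at its lowest located minimum at ωB97M-V/def2-TZVP//B3LYP-D3(BJ)/def2-SVP in the gas phase for the tert-butyl member, 27.5 kcal/mol, is higher than that for the (trimethylsilyl)methyl member, 18.2 kcal/mol. The blind forecast of 2.0 kcal/mol for the gap by which the (trimethylsilyl)methyl member would lie below the other, both barriers taken in electronic energy above the reactant at its lowest located minimum at ωB97M-V/def2-TZVP//B3LYP-D3(BJ)/def2-SVP in the gas phase, came out 7.3 kcal/mol too small. Going from the tert-butyl member to the (trimethylsilyl)methyl member, the barrier in electronic energy above the reactant at its lowest located minimum at ωB97M-V/def2-TZVP//B3LYP-D3(BJ)/def2-SVP in the gas phase of the (trimethylsilyl)methyl member lies 9.3 kcal/mol below that of the tert-butyl member.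

Next come the two transition states. The charges are IAO charges and the bond orders are of Wiberg's kind, in the IAO basis, at B3LYP-D3(BJ)/def2-SVP. The changed group stands on C3. The bond to ask about next is O7-C3, with the charge on C3 beside it. The two members are about the same in the share of its change in bond order that O7-C3 has made and the charge on C3, all at the transition state. The transition state is central in both members. At the oxygen end of that bond, the charge on O7 at the transition state of the (trimethylsilyl)methyl member, -0.51 e, is more negative than that at the transition state of the tert-butyl member, -0.48 e.

With the ring open, the two members arrive at `C/[C:3](=[CH:6]\[CH:2]=[O:7])C(C)(C)C` and `C/[C:3](=[CH:6]\[CH:2]=[O:7])C[Si](C)(C)C`, each drawn with double bonds at C6-C3 and O7-C2. For that end of the step, the reaction energy in electronic energy between the separate, relaxed molecules of the two sides at ωB97M-V/def2-TZVP//B3LYP-D3(BJ)/def2-SVP in the gas phase for the (trimethylsilyl)methyl member, -24.5 kcal/mol, is lower than that for the tert-butyl member, -21.0 kcal/mol. Turning back to the barriers, the barrier in electronic energy above the reactant at its lowest located minimum at B3LYP-D3(BJ)/def2-SVP in the gas phase for the tert-butyl member, 23.9 kcal/mol, is higher than that for the (trimethylsilyl)methyl member, 14.8 kcal/mol.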